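What has to be made and broken in `C[CH:7]([O:9]O)[CH2:8][O:6]N>>C[CH:7]([O:6]N)[CH2:8][O:9]O`, and how high is the barrier for it?

At C7, the bond C7-O9 has to be broken and C7-O6 made; at C8, C8-O6 has to be broken and C8-O9 made. In this step two carbon-oxygen bonds form and two carbon-oxygen bonds break; the steps of its class, steps that start from one molecule, taken from two public data sets and computed anew, all share this pattern of bonds between the same elements. For the class it counts which bonds change and which of them share an atom, nothing else in the molecule; no member has more than 9 non-hydrogen atoms.

Look at the reactant, a neutral open chain with no ring and no multiple bond. Its backbone is a methyl group, then C7, then C8. C7 bears that methyl group, one hydrogen and O9. O9 is the inner oxygen of a hydroperoxy group, and the outer oxygen of that group carries a hydrogen. C8 is a methylene carbon bearing O6. O6 is the inner oxygen of an aminooxy group, and the nitrogen bound to it carries two hydrogens. At the saddle point the reacting atoms C7, O9, C8 and O6 form a ring of four atoms. The product is new in its two carbon-oxygen bonds: C7 now bears the aminooxy group through O6, and the methylene carbon C8 bears the hydroperoxy group through O9.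

Electronic energies in the gas phase, barriers from the minimum at the reactant end of the path; both levels on geometries from B3LYP-D3(BJ)/def2-SVP. This step's barrier reads 78.5 kcal/mol at B3LYP-D3(BJ)/def2-SVP and 83.2 kcal/mol at ωB97M-V/def2-TZVP, a move by +4.7 kcal/mol. The class's own record, 127 steps computed alike: a median move of +3.4 kcal/mol, eight of ten from +0.9 kcal/mol to +5.3 kcal/mol: this step lies inside that span. With the median of the class added, the barrier at B3LYP-D3(BJ)/def2-SVP met the one at ωB97M-V/def2-TZVP within 2.5 kcal/mol in eight of ten or more of the counted steps; the same sum and allowance serve for a next step computed alike. If nothing is added, this step's barrier at B3LYP-D3(BJ)/def2-SVP is 4.7 kcal/mol off the one at ωB97M-V/def2-TZVP; the sum with the median, 81.9 kcal/mol, is 1.3 kcal/mol off, within the allowance. This step is itself among the 127 steps counted.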